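`CC/[CH:6]=[CH:5]\[CH:4]=[CH2:9].N#C[C:2]#[CH:7]`

Let us begin at the ends of the two molecules. On the diene, C6 carries an ethyl group and C9 is a methylene end; on the alkyne, C2 carries the cyano group and C7 carries a hydrogen. Here is the step as drawn: `CC/[CH:6]=[CH:5]\[CH:4]=[CH2:9].N#C[C:2]#[CH:7]>>CC[C@@H:6]1[CH:5]=[CH:4][CH2:9][CH:7]=[C:2]1C#N`. As drawn, from left to right, this step is a Diels-Alder reaction with an alkyne as the dienophile.

Reading across the arrow, C9-C7 forms and C6-C2 forms, so C6, with its ethyl group, ends up bonded to C2, with its cyano group. C4-C5 rises to a double bond, C9-C4 drops to a single bond, C5-C6 drops to a single bond, and C2-C7 drops from a triple to a double bond. At the saddle point the reacting atoms form a ring of six atoms. We found that saddle point and the minima on both sides by optimising at B3LYP-D3(BJ)/def2-SVP, and every other level on the board is a single point on those geometries.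

Two questions are open. How high is the barrier at each level, and what does the whole reaction come to at each? Unless something else is named, barriers are counted from the separated molecules and given in electronic energy, in the gas phase, at B3LYP-D3(BJ)/def2-SVP.

We take the shifts in turn. Our first single point keeps the basis set of the optimisation: going from B3LYP-D3(BJ)/def2-SVP to PBE0-D3(BJ)/def2-SVP//B3LYP-D3(BJ)/def2-SVP, in electronic energy in the gas phase, lowers the barrier, counted from the separated molecules, by 1.8 kcal/mol. The second single point keeps that new functional and changes the basis set: going from B3LYP-D3(BJ)/def2-SVP to PBE0-D3(BJ)/def2-TZVP//B3LYP-D3(BJ)/def2-SVP, in electronic energy in the gas phase, moves the barrier, counted from the separated molecules, by 0.0 kcal/mol: the two values count as about the same. The third single point has another functional on the basis set of the optimisation: going from B3LYP-D3(BJ)/def2-SVP to ωB97X-D/def2-SVP//B3LYP-D3(BJ)/def2-SVP, in electronic energy in the gas phase, raises the barrier, counted from the separated molecules, by 4.2 kcal/mol.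

Now we write up the barriers themselves, in that order. The geometry's own level gives a barrier of 17.2 kcal/mol above the separated molecules, in electronic energy at B3LYP-D3(BJ)/def2-SVP in the gas phase. For the first single point we note a barrier of 15.4 kcal/mol above the separated molecules, in electronic energy at PBE0-D3(BJ)/def2-SVP//B3LYP-D3(BJ)/def2-SVP in the gas phase. The second single point brings a barrier of 17.2 kcal/mol above the separated molecules, in electronic energy at PBE0-D3(BJ)/def2-TZVP//B3LYP-D3(BJ)/def2-SVP in the gas phase. The third single point has a barrier of 21.4 kcal/mol above the separated molecules, in electronic energy at ωB97X-D/def2-SVP//B3LYP-D3(BJ)/def2-SVP in the gas phase.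

That leaves the second question, the change from the two starting molecules to the ring of the product. The geometry's own level gives a reaction energy that comes to -68.4 kcal/mol between the separate, relaxed molecules of the two sides, in electronic energy at B3LYP-D3(BJ)/def2-SVP in the gas phase. Beside it we write a reaction energy that comes to -78.9 kcal/mol between the separate, relaxed molecules of the two sides, in electronic energy at PBE0-D3(BJ)/def2-SVP//B3LYP-D3(BJ)/def2-SVP in the gas phase. The second single point brings a reaction energy that comes to -73.3 kcal/mol between the separate, relaxed molecules of the two sides, in electronic energy at PBE0-D3(BJ)/def2-TZVP//B3LYP-D3(BJ)/def2-SVP in the gas phase. The third single point has a reaction energy that comes to -75.7 kcal/mol between the separate, relaxed molecules of the two sides, in electronic energy at ωB97X-D/def2-SVP//B3LYP-D3(BJ)/def2-SVP in the gas phase. Outside that comparison, ωB97M-V/def2-TZVP, which benchmarks usually find more accurate, gives this step a barrier of 23.7 kcal/mol and a reaction energy of -69.1 kcal/mol on the same geometries.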